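The bonds to make and break carry their atom labels in the reaction as drawn: `[H]/N=[CH:2]\[N:1](N)[C:8](=C)[NH:6]C>>[H]/N=[CH:2]\[NH:6]C.C=[C:8]=[N:1]N`. This step is classed by the bonds that change in it: a carbon-nitrogen bond forms, two carbon-nitrogen bonds break and a carbon-nitrogen single bond becomes a double bond; the other members are steps that start from one molecule, taken from a public data set and computed anew, that share this pattern. Membership goes by the changing bonds and by which of them share an atom, not by what else the molecule bears; the largest member has 10 non-hydrogen atoms.

N6-C2 has to be made, N1-C2 and N6-C8 have to be broken, and N1-C8 rises to a double bond. The starting molecule is an open chain built around N1. That nitrogen carries three groups: an amino group, C2 and C8. C2 bears one hydrogen and a double bond to an imine nitrogen, which has a hydrogen of its own. C8 bears a methylene end through a double bond, and its remaining bond goes to N6. N6 bears one hydrogen and one methyl group. The reacting atoms run in the order N6, C8, N1, C2, and the two ends of that run are the atoms that join. At the saddle point these atoms form a ring of four atoms. The step gives two molecules. One is a formamidine, in which the new N6-C2 bond puts the methylamino nitrogen on C2, next to the imine nitrogen. The other is an amino ketenimine, in which C8 bears double bonds to the methylene carbon and to N1, and N1 bears the amino group as its one other substituent.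

B3LYP-D3(BJ)/def2-SVP for energies, geometries and harmonic frequencies alike, an ideal gas at 298.15 K and 1 atm; in this class one molecule passes through the saddle point, and barriers count from the minimum at the reactant end of the path. From electronic to Gibbs free energy a barrier adds three changes: zero-point energy, thermal enthalpy, and entropy times minus the temperature. This step has an electronic barrier of 69.7 kcal/mol; in free energy it stands at 68.5 kcal/mol: a correction of -1.2 kcal/mol. -1.9 kcal/mol is the median correction over 156 of the class's steps, and -3.6 kcal/mol to -0.6 kcal/mol holds four in five of them; the step told here lies inside that range. Taking 1.9 kcal/mol off the electronic barrier of each of these steps gave the one in free energy to within 1.7 kcal/mol in at least four cases in five: the margin to keep. Checked on this step itself: 67.8 kcal/mol from the rule, 68.5 kcal/mol from the calculation, a distance of 0.7 kcal/mol, inside the margin.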